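`CS[C:9](=[S:3])[O:5][CH2:8][CH2:1]C(F)(F)F`

One bond has to be made, H1-S3, and two have to be broken, H1-C1 and C8-O5. The whole change is written as `CS[C:9](=[S:3])[O:5][CH2:8][CH2:1]C(F)(F)F>>CS[C:9]([SH:3])=[O:5].FC(F)(F)[CH:1]=[CH2:8]`.

What does the starting molecule offer for this? In `CS[C:9](=[S:3])[O:5][CH2:8][CH2:1]C(F)(F)F` the carbon C9 carries a methylthio group, the doubly bonded sulfur S3 and the oxygen O5. O5 is joined to the methylene carbon C8, and C8 to C1, which bears the trifluoromethyl group and the hydrogen H1. The chain S3, C9, O5, C8, C1, H1 has six members, so a new bond from H1 to S3 closes a ring of six reacting atoms at the transition state.

What is left when the ring has come apart? Two molecules. One is `CS[C:9]([SH:3])=[O:5]`, in which S3 holds the former H1. There O5-C9 rises to a double bond and C9-S3 drops to a single bond. The other is the alkene `FC(F)(F)[CH:1]=[CH2:8]`, in which C1-C8 rises to a double bond.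

Three questions stay open. Where on the path does the transition state lie? Do the bonds change in one go or in separate phases? How high is the barrier?

Two conventions are needed for what comes next. For the bonds, the charges are IAO charges and the bond orders are of Wiberg's kind, in the IAO basis. For the energies, barriers are counted from the minimum at the reactant end of the path; unless something else is named they are given in electronic energy, in the gas phase, at B3LYP-D3(BJ)/def2-SVP.

The place to look at is the middle of the path, with the hydrogen H1 between its old partner C1 and its new partner S3, and with the distance from C8 to O5 beside them. In the calculation, at 50% of the stretch of the path in which the bonds change the electronic energy at B3LYP-D3(BJ)/def2-SVP in the gas phase is 40.2 kcal/mol above the minimum at the reactant end of the path, with H1-S3 at 1.78 Å (bond order 0.33), H1-C1 at 1.24 Å (0.57), C8-O5 at 1.97 Å (0.43).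

Where does the saddle point stand relative to this point? The computed path shows that the transition state lies at 54% of the stretch of the path in which the bonds change. As for its character, judged by how far the bond changes have come, the transition state is central.

Is there any pause between the transfer of the hydrogen and the departure of the oxygen? On this question, along the path the bonds change in one stage. Each bond has its own midpoint on the path. For the carbon-oxygen bond, C8-O5 is half changed at 49% of the stretch of the path in which the bonds change. For the two bonds to the hydrogen, H1-C1 is half changed at 55% of that stretch, and H1-S3 is half changed at 56% of that stretch.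

How high is the top? The path's own summit corresponds to a barrier of 40.4 kcal/mol in electronic energy above the minimum at the reactant end of the path at B3LYP-D3(BJ)/def2-SVP in the gas phase. Single points on the same geometries yield a barrier of 46.2 kcal/mol in electronic energy above the minimum at the reactant end of the path at ωB97M-V/def2-TZVP//B3LYP-D3(BJ)/def2-SVP in the gas phase.

What remains is the product end. There the things to look at are whether H1 has settled on S3, how distant it is from C1, and how wide the gap between C8 and O5 has become as the alkene and the thiol fragment part. Close to the end, at 95% of the stretch of the path in which the bonds change the electronic energy at B3LYP-D3(BJ)/def2-SVP in the gas phase is 24.7 kcal/mol above the minimum at the reactant end of the path, with H1-S3 at 1.35 Å (bond order 0.90), H1-C1 at 1.93 Å (0.06), C8-O5 at 2.28 Å (0.07).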